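Before any energy is quoted, what has to happen to the atoms? In `CS/[CH:1]=[CH:2]/[CH:7]=[CH2:3].C/[CH:9]=[CH:5]/C#N>>CS[C@@H:1]1[CH:2]=[CH:7][CH2:3][C@@H:9](C)[C@@H:5]1C#N`, C3-C9 forms and C1-C5 forms, joining the ends of the diene `[CH2:3]=[CH:7]/[CH:2]=[CH:1]/SC` to the alkene carbons of `C/[CH:9]=[CH:5]/C#N`. C3-C7 drops to a single bond, C2-C1 drops to a single bond, and C9-C5 drops to a single bond, while C7-C2 rises to a double bond. C1 bears the methylthio group, C5 the cyano group and C9 a methyl group. The product `CS[C@@H]1C=CC[C@@H](C)[C@@H]1C#N` is a cyclohexene. At the transition state the reacting atoms form a ring of six atoms, and its shape is endo.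

How high is the saddle point? That question has no meaning until a convention is fixed. Here energies are given in electronic energy at ωB97M-V/def2-TZVP//B3LYP-D3(BJ)/def2-SVP in the gas phase, unless something else is named, and a barrier is counted from the separated molecules. Under that convention the calculation finds a barrier in electronic energy above the separated molecules at ωB97M-V/def2-TZVP//B3LYP-D3(BJ)/def2-SVP in the gas phase that comes to 18.3 kcal/mol.

Is that the only honest figure for this saddle point? What does the vibrational ground state contribute? With it included, the same stationary points show a barrier in electronic energy with zero-point energy above the separated molecules at ωB97M-V/def2-TZVP//B3LYP-D3(BJ)/def2-SVP in the gas phase that comes to 20.7 kcal/mol. And the thermal terms? The next kind of energy brings a barrier in enthalpy above the separated molecules at ωB97M-V/def2-TZVP//B3LYP-D3(BJ)/def2-SVP in the gas phase that comes to 19.4 kcal/mol, and on that point going from electronic energy to enthalpy at B3LYP-D3(BJ)/def2-SVP in the gas phase raises the barrier, counted from the separated molecules, by 1.2 kcal/mol.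

What happens when the quantity asked for is the free energy? The computed result is a barrier in free energy (harmonic, 1 atm) above the separated molecules at ωB97M-V/def2-TZVP//B3LYP-D3(BJ)/def2-SVP in the gas phase that comes to 35.1 kcal/mol. As for the size of that change, going from electronic energy to free energy (harmonic, 1 atm) at B3LYP-D3(BJ)/def2-SVP in the gas phase raises the barrier, counted from the separated molecules, by 16.8 kcal/mol. Does the handling of the soft vibrations matter here? Treated the other way, the frequencies yield a barrier in free energy (low modes after Grimme, 1 atm) above the separated molecules at ωB97M-V/def2-TZVP//B3LYP-D3(BJ)/def2-SVP in the gas phase that comes to 35.1 kcal/mol.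

One choice remains within the free energy. The standard state of a free energy for dissolved species is the reference concentration at which every species is counted, conventionally one mole per litre in place of the pressure used for a gas. With that reference, the saddle point stands at a barrier in free energy (harmonic, 1 M) above the separated molecules at ωB97M-V/def2-TZVP//B3LYP-D3(BJ)/def2-SVP in the gas phase that comes to 33.2 kcal/mol.

Which of these figures depend on the functional and basis set chosen for the final energy? Keeping the geometries fixed, the barrier in electronic energy above the separated molecules in the gas phase, always with the saddle point and the minima on both sides as optimised at B3LYP-D3(BJ)/def2-SVP, comes to 11.1 kcal/mol at B3LYP-D3(BJ)/def2-SVP, 12.2 kcal/mol at PBE0-D3(BJ)/def2-TZVP, 19.1 kcal/mol at ωB97X-D/def2-TZVP and 18.3 kcal/mol at ωB97M-V/def2-TZVP. Taken one at a time against the level of the geometry, set against B3LYP-D3(BJ)/def2-SVP, PBE0-D3(BJ)/def2-TZVP//B3LYP-D3(BJ)/def2-SVP raises the barrier, counted from the separated molecules, by 1.2 kcal/mol, both in electronic energy in the gas phase. For the other comparison available, set against B3LYP-D3(BJ)/def2-SVP, ωB97X-D/def2-TZVP//B3LYP-D3(BJ)/def2-SVP raises the barrier, counted from the separated molecules, by 8.0 kcal/mol, both in electronic energy in the gas phase.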